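Look at the two partners and start with what the drawing hands you. In `C1CC[CH:5]=[N+:4]([O-:6])C1`, carbon C5 carries one hydrogen and a double bond to N4, and N4 carries the oxygen O6. Both C5 and N4 belong to a six-membered ring. In `c1coc(C[C:1]#[CH:3])n1`, the triple bond joins C3, which carries a hydrogen, to C1, which carries a methylene joined to an oxazole ring. What do you get from them? The product is `c1coc(C[C:1]2=[CH:3][C@H:5]3CCCC[N:4]3[O:6]2)n1`: C5-C3 forms, O6-C1 forms, and a new five-membered ring closes.

The step drawn here, read from left to right, is a 1,3-dipolar cycloaddition of a nitrone to an alkyne.

How high should the climb be? The forecaster reasoned that the methylene would keep the oxazole ring out of conjugation with the triple bond. The forecaster expected a barrier near that of a plain alkyl-substituted alkyne. It reasoned that an unactivated alkyne should need a climb above that of an electron-poor alkene, because its frontier orbitals would suit the nitrone less well. And the energy of the whole step? The forecaster reasoned that two sigma bonds would replace one pi bond of the alkyne and the pi system of the nitrone. It thought that alkyne additions should release more energy than alkene additions.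

Now you need a convention: unless something else is named, barriers are counted from the separated molecules and given in electronic energy, in the gas phase, at ωB97M-V/def2-TZVP//B3LYP-D3(BJ)/def2-SVP. How high is the saddle point, then? The calculation finds a 12.8 kcal/mol barrier at ωB97M-V/def2-TZVP//B3LYP-D3(BJ)/def2-SVP in the gas phase, in electronic energy, above the separated molecules. On that height, the blind forecast of 15.0 kcal/mol for the barrier in electronic energy above the separated molecules at ωB97M-V/def2-TZVP//B3LYP-D3(BJ)/def2-SVP in the gas phase lies 2.2 kcal/mol over the calculated value.

What happens as you change the kind of energy? Add the zero-point energy and you reach a 13.6 kcal/mol barrier at ωB97M-V/def2-TZVP//B3LYP-D3(BJ)/def2-SVP in the gas phase, in electronic energy with zero-point energy, above the separated molecules. Enthalpy comes next, with a 13.4 kcal/mol barrier at ωB97M-V/def2-TZVP//B3LYP-D3(BJ)/def2-SVP in the gas phase, in enthalpy, above the separated molecules.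

The free energy of activation is the gap in free energy between the saddle point and the starting molecules.

Free energy brings you to a 25.6 kcal/mol barrier at ωB97M-V/def2-TZVP//B3LYP-D3(BJ)/def2-SVP in the gas phase, in free energy (harmonic, 1 atm), above the separated molecules. The treatment of the low modes gives a 26.9 kcal/mol barrier at ωB97M-V/def2-TZVP//B3LYP-D3(BJ)/def2-SVP in the gas phase, in free energy (low modes after Grimme, 1 atm), above the separated molecules. Change the standard state and you read a 23.7 kcal/mol barrier at ωB97M-V/def2-TZVP//B3LYP-D3(BJ)/def2-SVP in the gas phase, in free energy (harmonic, 1 M), above the separated molecules. With both changes you arrive at a 25.0 kcal/mol barrier at ωB97M-V/def2-TZVP//B3LYP-D3(BJ)/def2-SVP in the gas phase, in free energy (low modes after Grimme, 1 M), above the separated molecules.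

What about other functionals on the same geometries? The barrier in electronic energy above the separated molecules in the gas phase, always with the saddle point and the minima on both sides as optimised at B3LYP-D3(BJ)/def2-SVP, comes to 8.5 kcal/mol at B3LYP-D3(BJ)/def2-SVP, 10.3 kcal/mol at M06-2X/6-31G(d), 7.2 kcal/mol at PBE0-D3(BJ)/def2-SVP, 15.4 kcal/mol at ωB97X-D/def2-TZVP and 12.8 kcal/mol at ωB97M-V/def2-TZVP. Take the geometry's own functional as your base: going from B3LYP-D3(BJ)/def2-SVP to M06-2X/6-31G(d)//B3LYP-D3(BJ)/def2-SVP, in electronic energy in the gas phase, raises the barrier, counted from the separated molecules, by 1.8 kcal/mol. Next, going from B3LYP-D3(BJ)/def2-SVP to PBE0-D3(BJ)/def2-SVP//B3LYP-D3(BJ)/def2-SVP, in electronic energy in the gas phase, lowers the barrier, counted from the separated molecules, by 1.3 kcal/mol. Finally, going from B3LYP-D3(BJ)/def2-SVP to ωB97X-D/def2-TZVP//B3LYP-D3(BJ)/def2-SVP, in electronic energy in the gas phase, raises the barrier, counted from the separated molecules, by 6.9 kcal/mol.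

And the medium? Going from the gas phase to a conductor-like polarizable continuum model of acetonitrile at B3LYP-D3(BJ)/def2-SVP, in electronic energy, raises the barrier, counted from the separated molecules, by 4.3 kcal/mol, and going from the gas phase to the SMD (solvation model based on density) continuum model of acetonitrile at B3LYP-D3(BJ)/def2-SVP, in electronic energy, raises the barrier, counted from the separated molecules, by 3.7 kcal/mol. Two further continuum treatments remain: going from the gas phase to a conductor-like polarizable continuum model of toluene at B3LYP-D3(BJ)/def2-SVP, in electronic energy, raises the barrier, counted from the separated molecules, by 2.4 kcal/mol, and going from the gas phase to the SMD (solvation model based on density) continuum model of toluene at B3LYP-D3(BJ)/def2-SVP, in electronic energy, raises the barrier, counted from the separated molecules, by 2.3 kcal/mol.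

Where does the step lead? The path ends with a reaction energy of -41.7 kcal/mol at ωB97M-V/def2-TZVP//B3LYP-D3(BJ)/def2-SVP in the gas phase, in electronic energy, between the minima at the two ends of the path. Its counterpart is a reaction energy of -37.7 kcal/mol at B3LYP-D3(BJ)/def2-SVP in the gas phase, in electronic energy, between the minima at the two ends of the path. The separate molecules show a reaction energy of -50.3 kcal/mol at ωB97M-V/def2-TZVP//B3LYP-D3(BJ)/def2-SVP in the gas phase, in electronic energy, between the separate, relaxed molecules of the two sides. On the energy of the whole step, the blind forecast of -38.0 kcal/mol for the reaction energy in electronic energy between the separate, relaxed molecules of the two sides at ωB97M-V/def2-TZVP//B3LYP-D3(BJ)/def2-SVP in the gas phase lies 12.3 kcal/mol over the calculated value.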